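Start with what the forecaster had in hand: the two structures, the bonds that change, the level, the medium and the question asked. What it never had was a single number from the calculation, so everything in its reasoning comes from looking at the drawing.

The drawing, with labels on the reacting atoms: `Clc1ccc([CH:2]=[N+:7]=[N-:8])cc1.C[C:9]#[C:3]C(F)F>>C[C:9]1=[C:3](C(F)F)[N:8]=[N:7][C@H:2]1c1ccc(Cl)cc1`.

As drawn, from left to right, this step is a 1,3-dipolar cycloaddition of a diazo compound to an alkyne.

Partner A is `[N-:8]=[N+:7]=[CH:2]c1ccc(Cl)cc1`, which bears C2, N7 and N8, and partner B is `C[C:9]#[C:3]C(F)F`, which bears C3 and C9.

Reading the structures: C2 carries one hydrogen and the aryl ring with its chlorine, and N7 joins C2 to N8. On the alkyne, C9 carries the methyl group and C3 carries the difluoromethyl group. Two bonds form, C2-C9 and N8-C3. In the product C2, C9, C3, N8 and N7 make a ring of five atoms. C2-N7 drops to a single bond, and C9-C3 ends up drawn as a double bond.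

Now the forecaster's line of thought. The forecaster reasoned that C2 would be the nucleophilic end of the dipole. It reasoned that the difluoromethyl group would polarize the triple bond and leave C9 as the more electrophilic carbon. The forecaster concluded that C2-C9 should be the shorter of the two new bonds at the transition state, and that N8-C3 would still be long. For the height of the barrier, the forecaster reasoned that alkynes should be poorer dipolarophiles than the matching alkenes on distortion, and that the difluoromethyl group would activate this one only mildly. The forecaster pictured both forming bonds still distant from their final lengths and the alkyne only slightly bent, and it concluded that the transition state should be early.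

On to the calculation, beginning with the separate partners. Partner A has the HOMO of partner A at -5.7 eV at B3LYP-D3(BJ)/def2-SVP and the LUMO of partner A at -1.8 eV at B3LYP-D3(BJ)/def2-SVP. Partner B has the HOMO of partner B at -7.8 eV at B3LYP-D3(BJ)/def2-SVP and the LUMO of partner B at 0.2 eV at B3LYP-D3(BJ)/def2-SVP. Those orbitals give two gaps to look at: the gap from the HOMO of partner A to the LUMO of partner B at B3LYP-D3(BJ)/def2-SVP, 5.9 eV, and the gap from the HOMO of partner B to the LUMO of partner A at B3LYP-D3(BJ)/def2-SVP, 6.0 eV, are about the same.

Next, the shape of the path. The path has a single stage, and the saddle point on it carries a single imaginary frequency of 424i cm-1.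

How high is that saddle point? Here the level is ωB97M-V/def2-TZVP//B3LYP-D3(BJ)/def2-SVP in the gas phase, energies are told in electronic energy and a barrier is measured from the complex of the two partners, save where something else is named. A side check on the medium comes ahead of the main number: the barrier, counted from the complex of the two partners, moves by 0.2 kcal/mol on the way from the gas phase into the SMD (solvation model based on density) continuum model of toluene, at B3LYP-D3(BJ)/def2-SVP, in electronic energy: the two values count as about the same. The same check with the other solvent: the barrier, counted from the complex of the two partners, moves by 0.6 kcal/mol on the way from the gas phase into the SMD (solvation model based on density) continuum model of acetonitrile, at B3LYP-D3(BJ)/def2-SVP, in electronic energy: the two values count as about the same. Back in the gas phase, across the functionals and basis sets, the barrier in electronic energy above the complex of the two partners in the gas phase, always with the saddle point and the minima on both sides as optimised at B3LYP-D3(BJ)/def2-SVP, comes to 20.4 kcal/mol at B3LYP-D3(BJ)/def2-SVP, 20.1 kcal/mol at B3LYP-D3(BJ)/def2-TZVP, 21.9 kcal/mol at M06-2X/6-31G(d), 23.0 kcal/mol at M06-2X/def2-TZVP and 21.0 kcal/mol at ωB97M-V/def2-TZVP. The blind forecast of 14.0 kcal/mol for the barrier in electronic energy above the complex of the two partners at ωB97M-V/def2-TZVP//B3LYP-D3(BJ)/def2-SVP in the gas phase turned out 7.0 kcal/mol too low. For the whole step the calculation has a -48.3 kcal/mol reaction energy in electronic energy between the minima at the two ends of the path at ωB97M-V/def2-TZVP//B3LYP-D3(BJ)/def2-SVP in the gas phase.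

Now the geometry of the saddle point, one new contact at a time. The new carbon-carbon contact comes out with a C2-C9 distance of 2.26 Å at the transition state. The forecast of 2.22 Å for C2-C9 turned out 0.04 Å too short, which counts as a hit. The new carbon-nitrogen contact sits at an N8-C3 distance of 2.25 Å, and on this one the forecast of 2.48 Å for N8-C3 turned out 0.23 Å too long. For scale, the optimised product has a C2-C9 distance of 1.51 Å at the product end of the path and an N8-C3 distance of 1.43 Å.

Distances alone leave open how far the bonding has come, so bond orders are the next thing to read. By bond order is meant the Wiberg bond order in the IAO basis, by charge the IAO charge, at B3LYP-D3(BJ)/def2-SVP. The bond order of C2-C9 at the transition state, 0.29, and that of N8-C3, 0.26, are about the same. The bonds already present in the partners carry a C2-N7 bond order of 1.26 at the transition state, a C9-C3 bond order of 2.47 and an N8-N7 bond order of 2.28. Bond by bond, C2-C9 stands at 29% of its change in bond order, and N8-C3 stands at 24% of its change in bond order. On average the two forming bonds stand at 27% of their change in bond order. The motion over the barrier is worth a note too: of the stretching of the two forming bonds in the imaginary mode, C2-C9 makes up 62%, and of the stretching of the two forming bonds in the imaginary mode, N8-C3 makes up 38%. The two forming bonds also combine into a synchronicity of 0.90 at the transition state.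

That leaves the look of the saddle point as a whole. The blind forecast that the transition state would be early holds: this is an early transition state.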